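`C[C:1](=O)[O:3]/[C:4](C)=[N:7]/c1cccc(F)c1`

A methyl group sits on each of the carbons C1 and C4, the oxygen O3 bridges those two carbons, and N7 carries a meta-fluorophenyl ring: `C[C:1](=O)[O:3]/[C:4](C)=[N:7]/c1cccc(F)c1>>C[C:1](=O)[N:7](c1cccc(F)c1)[C:4](C)=[O:3]`. As drawn, from left to right, this step is a Mumm rearrangement. The reactant is one neutral molecule, and the four reacting atoms form an open chain, C1, O3, C4, N7, with no hydrogen on any of them. C1 is a carbonyl carbon: it holds its methyl group, a doubly bonded oxygen of its own and the single bond to O3. C4 holds its methyl group, the single bond to O3 and a double bond to N7. N7 has two neighbours as drawn, C4 and the ipso carbon of the aryl ring. The fluorine stands on that ring at the meta position relative to N7. The ends of the chain, C1 and N7, are three bonds apart in the reactant. In this step N7-C1 forms and O3-C1 breaks, one bond made and one lost. In the same step C4-O3 rises to a double bond and C4-N7 drops to a single bond. The acetyl unit built on C1 stays whole and changes its partner from O3 to N7. Nothing enters or leaves, so reactant and product are isomers. New in the product is a nitrogen with three carbons on it: C1, C4 and the aryl ring. C4 is now a carbonyl carbon in its own right, with O3 as its doubly bonded oxygen, and two acetyl groups share N7. The aryl ring with its fluorine is carried through unchanged. Geometries from B3LYP-D3(BJ)/def2-SVP; on them electronic energies in the gas phase, barriers from the reactant at its lowest located minimum. At M06-2X/def2-TZVP this step's barrier is 23.0 kcal/mol, at ωB97M-V/def2-TZVP 20.7 kcal/mol: a move by -2.3 kcal/mol. Of its class 52 steps are computed alike: for them that move has a median of -2.5 kcal/mol, and eight of ten lie between -2.9 kcal/mol and -2.1 kcal/mol: this step lies inside that span. The barrier at M06-2X/def2-TZVP with the class's median added came within 0.4 kcal/mol of the barrier at ωB97M-V/def2-TZVP in eight of ten or more of these steps: allow for as much on a next step of the class. For this step the sum is 20.5 kcal/mol and the barrier at ωB97M-V/def2-TZVP 20.7 kcal/mol: 0.2 kcal/mol apart, within the allowance; with nothing added the two barriers lie 2.3 kcal/mol apart; this step is itself among the 52 steps counted.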